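`COC(=O)[C:7]1=[C:2](OC)[CH2:9][S:1](=O)(=O)[CH2:3]1>>COC(=O)[C:7]([C:2](OC)=[CH2:9])=[CH2:3].O=[S:1]=O`

`CCO[C:7]1=[C:2](OC)[CH2:9][S:1](=O)(=O)[CH2:3]1>>CCO[C:7]([C:2](OC)=[CH2:9])=[CH2:3].O=[S:1]=O`

Taken from left to right as drawn, each of the two reactions is a cheletropic loss of sulfur dioxide from a 3-sulfolene to a diene.

Both the methoxycarbonyl member and the ethoxy member have on the left-hand side a five-membered ring of one sulfur and four carbon atoms, with two oxygen atoms on the sulfur and a methoxy group on one carbon of the ring double bond. By its labels the ring runs S1, C3, C7, C2, C9 and back to S1; C7 and C2 are the doubly bonded pair, C2 bears the methoxy group, and C3 and C9 are the two methylene carbons attached to sulfur. The right-hand side of each reaction holds two separate molecules: sulfur dioxide, made up of S1 and its two oxygen atoms, and an open-chain diene. In both members the bonds C9-S1 and C3-S1 are gone. C9-C2 rises to a double bond, C7-C3 rises to a double bond, and C2-C7 drops to a single bond. The one group that differs stands on C7: a methoxycarbonyl group, attached through its carbonyl carbon, in the methoxycarbonyl member, and an ethoxy group, attached through oxygen, in the ethoxy member. On each side of each reaction this group sits directly on C7, an atom whose bonds change.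

For both members the reaction energy is taken between the separate, relaxed molecules of the two sides, right-hand side less left-hand side; the four numbers rest on the structures optimised at B3LYP-D3(BJ)/def2-SVP; two reaction energies within 1.0 kcal/mol of each other are too close to call; otherwise the more negative one is named as the lower; what is compared throughout is the electronic reaction energy in the gas phase.

At M06-2X/def2-TZVP the reaction energy of the methoxycarbonyl member is 15.2 kcal/mol and that of the ethoxy member 8.3 kcal/mol; the two differ by 6.9 kcal/mol, with the ethoxy member the lower.

The methoxycarbonyl member has a reaction energy of 16.4 kcal/mol at ωB97M-V/def2-TZVP, the ethoxy member one of 9.2 kcal/mol: a difference of 7.2 kcal/mol, and the ethoxy member lies lower.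

The difference, the ethoxy member's reaction energy less the methoxycarbonyl member's, is itself a reaction energy: that of a formal exchange, the ethoxy member's reaction run forwards and the methoxycarbonyl member's run backwards.

The step from M06-2X/def2-TZVP to ωB97M-V/def2-TZVP changes the reaction energy of the methoxycarbonyl member by +1.2 kcal/mol and that of the ethoxy member by +0.9 kcal/mol; the difference between the two changes by 0.3 kcal/mol, from -6.9 kcal/mol to -7.2 kcal/mol.

The count for this class covers 438 pairs built from 294 reactions: a reaction energy shifts by 0.9 kcal/mol in the median, a difference by 0.2 kcal/mol (sizes only); eight in ten differences change by 0.5 kcal/mol at most; of 333 pairs with a lower member at M06-2X/def2-TZVP, that member is still the lower at ωB97M-V/def2-TZVP in 314, the other one in none, and the call is too close in 19; this pair was itself counted for the class.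

If a further pair from the class is to be judged, estimate the difference at ωB97M-V/def2-TZVP by the one at M06-2X/def2-TZVP; eight times out of ten the two lie within 0.5 kcal/mol; the lower member stays the lower in 314 of 333 pairs that can be ranked; for a single reaction energy the median shift is 0.9 kcal/mol: at least twice a difference's 0.2 kcal/mol; the 0.5 kcal/mol reflects how the differences scatter, not how accurate either level is.

In this pair the difference changes by 0.3 kcal/mol, within the rule's 0.5 kcal/mol; and the ethoxy member keeps the lower reaction energy from M06-2X/def2-TZVP to ωB97M-V/def2-TZVP.

How often such an estimate holds was counted on some computed cases of the class; for further cases it may hold less often.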